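`CN(C)[C:5](=[S:3])[O:6][CH2:9]/[CH:7]=[CH:2]/C1CCC1`

Let us start with what sits where. C5 carries the dimethylamino group, a double bond to the sulfur S3 and a single bond to O6. O6 sits on the methylene C9, C9 is joined to C7, and C7 is double bonded to C2, which carries the cyclobutyl ring. Here is the reaction as drawn: `CN(C)[C:5](=[S:3])[O:6][CH2:9]/[CH:7]=[CH:2]/C1CCC1>>CN(C)[C:5]([S:3][C@@H:2](C1CCC1)[CH:7]=[CH2:9])=[O:6]`. The sulfur ends up on C2, and the ring stays there with it. S3-C2 is the new bond, and O6-C9 breaks. C5-O6 rises to a double bond, S3-C5 drops to a single bond, C9-C7 rises to a double bond, and C7-C2 drops to a single bond.

As drawn, from left to right, this step is a [3,3] rearrangement of an O-allylic thiono compound to the S-allylic thiolo compound, drawn as one step. At the saddle point the reacting atoms form a ring of six atoms, a chair. The saddle point and the minima on both sides come from optimisation at B3LYP-D3(BJ)/def2-SVP, and every other level is a single point on those structures. How high is the barrier on these structures, and how far does the number differ from level to level? And what of the reaction energy?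

The level is B3LYP-D3(BJ)/def2-SVP in the gas phase, the energies are given in electronic energy and a barrier is counted from the reactant at its lowest located minimum, unless something else is named. We take the shifts before the barriers themselves, one level at a time. Our first stop on the board has another functional and another basis set at once: from B3LYP-D3(BJ)/def2-SVP to M06-2X/def2-TZVP//B3LYP-D3(BJ)/def2-SVP the barrier, counted from the reactant at its lowest located minimum, rises by 6.7 kcal/mol; both barriers are in electronic energy in the gas phase. Next comes a level that keeps the basis set of the geometry and takes another functional: from B3LYP-D3(BJ)/def2-SVP to PBE0-D3(BJ)/def2-SVP//B3LYP-D3(BJ)/def2-SVP the barrier, counted from the reactant at its lowest located minimum, rises by 3.1 kcal/mol; both barriers are in electronic energy in the gas phase. The same functional with the other basis set is our third stop: from B3LYP-D3(BJ)/def2-SVP to PBE0-D3(BJ)/def2-TZVP//B3LYP-D3(BJ)/def2-SVP the barrier, counted from the reactant at its lowest located minimum, rises by 2.1 kcal/mol; both barriers are in electronic energy in the gas phase. Our last stop again has a new functional and a new basis set: from B3LYP-D3(BJ)/def2-SVP to ωB97X-D/6-311+G(d,p)//B3LYP-D3(BJ)/def2-SVP the barrier, counted from the reactant at its lowest located minimum, rises by 4.8 kcal/mol; both barriers are in electronic energy in the gas phase.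

How high, then, is the barrier itself at each level? Keeping the structures of the saddle point and of the minima on both sides as B3LYP-D3(BJ)/def2-SVP gave them, the barrier in electronic energy above the reactant at its lowest located minimum in the gas phase is 25.5 kcal/mol at B3LYP-D3(BJ)/def2-SVP, 32.2 kcal/mol at M06-2X/def2-TZVP, 28.6 kcal/mol at PBE0-D3(BJ)/def2-SVP, 27.6 kcal/mol at PBE0-D3(BJ)/def2-TZVP and 30.3 kcal/mol at ωB97X-D/6-311+G(d,p).

Now the other end of the path, the product against the reactant. The step as drawn has a reaction energy that comes to -10.5 kcal/mol between the reactant and the product, each at its lowest located minimum, in electronic energy at B3LYP-D3(BJ)/def2-SVP in the gas phase. Beside it on the board we write a reaction energy that comes to -10.4 kcal/mol between the reactant and the product, each at its lowest located minimum, in electronic energy at M06-2X/def2-TZVP//B3LYP-D3(BJ)/def2-SVP in the gas phase, and then a reaction energy that comes to -10.7 kcal/mol between the reactant and the product, each at its lowest located minimum, in electronic energy at PBE0-D3(BJ)/def2-SVP//B3LYP-D3(BJ)/def2-SVP in the gas phase. The two remaining levels give a reaction energy that comes to -12.4 kcal/mol between the reactant and the product, each at its lowest located minimum, in electronic energy at PBE0-D3(BJ)/def2-TZVP//B3LYP-D3(BJ)/def2-SVP in the gas phase and a reaction energy that comes to -11.9 kcal/mol between the reactant and the product, each at its lowest located minimum, in electronic energy at ωB97X-D/6-311+G(d,p)//B3LYP-D3(BJ)/def2-SVP in the gas phase.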